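In `C/[C:5](c1cccc([N+](=O)[O-])c1)=[S+:1]\[O-:3].FC(F)(F)[C:6]#[CH:9]>>C[C@:5]1(c2cccc([N+](=O)[O-])c2)[S:1][O:3][C:6](C(F)(F)F)=[CH:9]1` the bonds to be made are C5-C9 and O3-C6. Nothing has to break outright: C5-S1 drops to a single bond and C9-C6 drops to a double bond. S1-O3 is drawn as a single bond on both sides of the arrow.

Which atoms does each reactant offer? The sulfur compound offers a chain of three atoms, C5, S1 and O3, with S1 in the middle. As drawn, S1 carries a formal positive charge and O3 a formal negative charge. C5 carries a methyl group and a phenyl ring with a nitro group meta to C5. The alkyne offers the two carbons of its triple bond: C6 carries the trifluoromethyl group and C9 carries the hydrogen.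

Which end of the chain goes to which carbon? The drawn product settles that. C5, the end that carries the two groups, is bonded to C9, the carbon with the hydrogen. O3 is bonded to C6, the carbon with the trifluoromethyl group.

What does the product look like? Both ends of the chain are now tied to the two alkyne carbons, so a ring of five atoms closes, running C5, S1, O3, C6, C9 and back to C5. The one double bond of this ring is C9-C6. The formal charges on S1 and O3 are gone, and C5 is a stereocentre with four different neighbours: the methyl group, the phenyl ring, S1 and C9.

What lies between the two ends of the step? At the saddle point C5, S1, O3, C6 and C9 are the reacting atoms, and they form a ring of five atoms. How high is that saddle point?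

No structure was relaxed in a solvent: each number there rests on single points at the gas-phase geometries and is set against the gas phase; energies are electronic, at B3LYP-D3(BJ)/def2-SVP, the barrier counted from the complex of the two partners; 0.5 kcal/mol or less counts as about the same. For this step the calculation finds a barrier of 16.4 kcal/mol in the gas phase.

In acetonitrile the conductor-like model raises the barrier by 1.5 kcal/mol and SMD raises it by 0.9 kcal/mol. In toluene the conductor-like model raises the barrier by 0.8 kcal/mol and SMD raises it by 0.4 kcal/mol: the second counts as about the same as in the gas phase. In the conductor-like model the barrier comes out 0.7 kcal/mol higher in acetonitrile than in toluene.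

The charges are IAO charges. The labelled atoms are C5, S1 and O3 of the sulfur compound and C6 and C9 of the alkyne, and at them C5-C9 and O3-C6 form, C5-S1 drops to a single bond and C9-C6 drops to a double bond. The labelled atoms bear 0.37 e less charge, whatever its sign, at the transition state than at the reactant end of the path. Take 100 steps computed alike whose labelled atoms bear over 0.10 e less charge, signs aside, at the transition state: acetonitrile in the conductor-like model lowers the barrier in 31 of them, leaves it about the same in 35 and raises it in 34; this step is among the 34 with the higher barrier; in SMD acetonitrile raises this step's barrier.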